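The question: by which bond changes does `N#CC[CH2:9][C:3](=O)[N:4]=[N+:6]=[N-:2]` give `N#CCCN=C=O` and `N#N`, how high is the barrier, and what does the transition state look like?

The forecaster thought that C9 would migrate from C3 to N4 as the dinitrogen unit left, all in one concerted motion. The forecaster pictured C9 bridging C3 and N4 at the transition state. The cyano group at the end of the chain should be too remote to conjugate with C9. The forecaster reasoned that its inductive pull would still take a little from the electron density that C9 would donate to N4, and that the barrier would be slightly raised by it. The main cost should be the breaking of C9-C3 and N4-N6 against a C9-N4 bond that would be only partly formed. The loss of dinitrogen and the making of the isocyanate should render the step strongly exothermic. The forecaster argued that this would pull the transition state toward the reactant side in the leaving-group distance, and that the migration itself would sit in mid-course. The forecaster guessed a value for the barrier and a stretched length for C9-C3. The forecaster expected C9-N4 to be the longer of the two distances at the transition state. The forecaster concluded that the transition state would be central.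

As drawn, from left to right, this step is a Curtius rearrangement.

In the drawn reactant, C3 is the carbonyl carbon and carries C9 on one side and the azide nitrogen N4 on the other. N4 is joined to N6, and N6 to the terminal N2. In the product C9 sits on N4, C3 is the central carbon of the isocyanate, and N6 and N2 have left as dinitrogen. So C9-N4 forms, while C9-C3 and N4-N6 break.

The path starts with a C9-C3 distance of 1.51 Å at the reactant end of the path and an N4-N6 distance of 1.24 Å. The located transition state has a single imaginary frequency of 508i cm-1. Its geometry comes next, beginning with the bond that C9 gives up, which stands at a C9-C3 distance of 1.60 Å at the transition state. The forecast of 1.95 Å for C9-C3 was 0.35 Å too long. The new bond to N4 reaches a C9-N4 distance of 1.43 Å at the product end of the path, and the optimised structure of the saddle has a C9-N4 distance of 2.16 Å at the transition state. The forecast of 2.10 Å for C9-N4 was 0.06 Å too short, which counts as a hit. The link from N4 to the departing unit comes to an N4-N6 distance of 1.84 Å.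

The energies are the next question. Unless something else is named, an energy here is an electronic energy at ωB97M-V/def2-TZVP on geometries from B3LYP-D3(BJ)/def2-SVP in the gas phase, and a barrier is counted from the reactant at its lowest located minimum. The step as a whole carries a reaction energy in electronic energy between the separate, relaxed molecules of the two sides at ωB97M-V/def2-TZVP//B3LYP-D3(BJ)/def2-SVP in the gas phase that comes to -51.1 kcal/mol. For the climb the calculation gives a barrier of 28.3 kcal/mol in electronic energy above the reactant at its lowest located minimum at ωB97M-V/def2-TZVP//B3LYP-D3(BJ)/def2-SVP in the gas phase. The blind forecast of 28.0 kcal/mol for the barrier in electronic energy above the reactant at its lowest located minimum at ωB97M-V/def2-TZVP//B3LYP-D3(BJ)/def2-SVP in the gas phase was 0.3 kcal/mol too low, which counts as a hit.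

What remains is how far each bond has come. Charges are IAO charges and bond orders are Wiberg bond orders in the IAO basis, at B3LYP-D3(BJ)/def2-SVP. Of the two bonds that break, the bond order of C9-C3 at the transition state, 0.77, is larger than that of N4-N6, 0.43. The new bond has a C9-N4 bond order of 0.17 at the transition state. The isocyanate link shows a C3-N4 bond order of 1.46, and the dinitrogen unit shows an N6-N2 bond order of 2.90. N4-N6 has made 70% of its change in bond order, and C9-C3 has made 22% of its change in bond order. C9-N4 has made 16% of its change in bond order, and the three forming and breaking bonds have made 36% of their change in bond order on average. The departure of dinitrogen is thus further along than the forecaster guessed, and the migration is less far along than guessed. N4-N6 is further along than C9-C3 at the transition state, and at the transition state, C9-N4 is less advanced than N4-N6. In the motion across the barrier, N4-N6 makes up 73% of the stretching of the three forming and breaking bonds in the imaginary mode, and C9-N4 makes up 22% of the stretching of the three forming and breaking bonds in the imaginary mode. Along the path N4-N6 changes before C9-N4, and along the path N4-N6 changes before C9-C3. Along the path the bonds change in one stage. The three bonds show a synchronicity of 0.53 at the transition state. The blind forecast that the transition state would be central does not hold: the transition state is early.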